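Which bonds does this six-membered sultine lose and gain as it comes apart, and what stands on each side?

On the left of `O=[S@:9]1[O:1][CH2:7][CH:2]=[CH:3][C@@H:6]1c1ccccc1Cl>>O=[S:9]=[O:1].Clc1ccccc1/[CH:6]=[CH:3]\[CH:2]=[CH2:7]`, C6 carries one hydrogen and an aryl group, a benzene ring with chlorine on the carbon next to the point of attachment, while C7 is a methylene carbon bonded to O1. The step drawn here, read from left to right, is a retro-hetero-Diels-Alder loss of sulfur dioxide from a sultine to a diene.

The reactant, `O=[S@:9]1[O:1][CH2:7][CH:2]=[CH:3][C@@H:6]1c1ccccc1Cl`, has a ring of six atoms, S9, O1, C7, C2, C3 and C6 in that order, closed by the bond from C6 back to S9. S9 is a stereocentre as drawn, bonded to O1, to C6 and, by a double bond, to an oxygen outside the ring; C6 is a stereocentre too. The one double bond of the ring lies between C2 and C3, each with one hydrogen. The right side holds two separate molecules. One is sulfur dioxide, `O=[S:9]=[O:1]`, in which S9 bears O1 and the oxygen from outside the ring, both by double bonds. The other is the diene `[CH2:7]=[CH:2]/[CH:3]=[CH:6]\c1ccccc1Cl`, an open chain running C7, C2, C3, C6 with the aryl group at the C6 end, and its C6-C3 double bond is drawn cis. Two bonds break: C6-S9 and C7-O1. C6-C3 rises to a double bond, C2-C7 rises to a double bond, O1-S9 rises to a double bond, and C3-C2 drops to a single bond. Between atoms apart on the left, no new bond appears. Both stereocentres are gone on the right.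

The comparison is of electronic energies in the gas phase; by reaction energy is meant the difference between the separate, relaxed molecules of the two sides; the two levels differ in how the energy is computed, not in the structures: the geometries are those of B3LYP-D3(BJ)/def2-SVP. At B3LYP-D3(BJ)/def2-SVP this step's reaction energy is 15.3 kcal/mol; at B3LYP-D3(BJ)/def2-TZVP it is 3.6 kcal/mol, a shift of -11.7 kcal/mol. For this class (326 counted steps), shifts run from -11.6 kcal/mol to -10.1 kcal/mol in eight cases of ten, with a median of -10.8 kcal/mol; among those counted, this step lies under that span. As to a further step of the class, take 10.8 kcal/mol off its reaction energy at B3LYP-D3(BJ)/def2-SVP to estimate the one at B3LYP-D3(BJ)/def2-TZVP; 0.8 kcal/mol is the margin, that span's farthest reach from its median; it is the shift's spread that the margin measures: how near either level comes to the true value is another matter. On this step: 15.3 kcal/mol less 10.8 kcal/mol gives 4.5 kcal/mol; the calculation at B3LYP-D3(BJ)/def2-TZVP has 3.6 kcal/mol, 0.9 kcal/mol away, outside the margin.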